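The bonds that have to be made and broken are marked by atom labels in this scheme: `CC[CH:2]=[C:9]=O.CCC=[C:5]=[O:8]>>CC/C=[C:5]1/[C@H:2](CC)[C:9](=O)[O:8]1`. The step drawn here, read from left to right, is a [2+2] cycloaddition of two ketenes to a 4-alkylidene beta-lactone (the diketene type).

Two bonds form, C2-C5 and C9-O8. Nothing on the list breaks outright. C2-C9 drops to a single bond, and C5-O8 drops to a single bond.

Both starting molecules are the same compound, ethylketene, drawn twice with different labels. Each is a chain of three cumulated atoms, carbon, carbon, oxygen, with an ethyl group and one hydrogen on the end carbon. In one partner that end carbon is C2, and C9 is the central carbon, double-bonded to C2 on one side and to an unlabelled oxygen on the other. In the other partner the central carbon is C5 and its oxygen is O8, while the end carbon with the ethyl group has no label.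

The two partners use different parts of their cumulated units. One molecule reacts through its carbon-carbon double bond, C2 to C9, and keeps its oxygen as a carbonyl group. The other reacts through its carbon-oxygen double bond, C5 to O8, and keeps its carbon-carbon double bond.

What is new in the product is a four-membered ring of C2, C5, O8 and C9. O8 is the ring oxygen, singly bonded to C5 and C9. C2 now bears its hydrogen and ethyl group as a drawn stereocentre. C5 bears an exocyclic double bond to the ethyl-bearing carbon, drawn with a defined alkene geometry, and C9 bears the carbonyl oxygen.

B3LYP-D3(BJ)/def2-SVP, gas phase, for energies, geometries and harmonic frequencies alike; in this class two molecules meet at the saddle point, and both barriers count from the separated molecules. The energy that vibrations keep at absolute zero, the zero-point energy, differs between starting point and saddle point: that difference is added. This reaction's barrier: 17.0 kcal/mol in electronic energy, 18.5 kcal/mol with zero-point energy; the correction is +1.5 kcal/mol. Over 272 counted reactions of the class: a median of +1.3 kcal/mol, +0.8 kcal/mol to +1.9 kcal/mol for four in five. A margin of 0.6 kcal/mol around the electronic barrier plus 1.3 kcal/mol took in at least four in five of these reactions: keep it for a further reaction. 17.0 kcal/mol plus 1.3 kcal/mol makes 18.3 kcal/mol; computed: 18.5 kcal/mol; the gap, 0.2 kcal/mol, lies inside the margin.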